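How far off was a forecast of this step, made from the structures alone, once the calculation came in?

Let us begin with what the forecaster could see and what it could not. It could see the two structures, the bonds that change, the level and the medium, and it could see no number of the calculation. You have the same starting point, so read the drawing with me: `Fc1ccccc1[NH2+:5][BH3-:9].C[N:7]=[CH2:6]>>Fc1ccccc1[NH:5][BH2:9].C[NH:7][CH3:6]`.

The step drawn here, read from left to right, is a transfer of two hydrogens from an amine borane to an imine.

Partner A is `[BH3-:9][NH2+:5]c1ccccc1F`, which bears H9, N5, H5 and B9, and partner B is `[CH2:6]=[N:7]C`, which bears C6 and N7.

Look at the atoms in turn. N5 carries the fluorinated aryl ring, H5 and B9, and B9 carries H9. In the other molecule, C6 and N7 are joined by a double bond, and N7 carries a methyl group. As drawn, H5-N5 and B9-H9 break, while H5-N7 and H9-C6 form. H5 passes from N5 to N7, and H9 passes from B9 to C6.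

Now the reasoning from those structures alone. The forecaster reasoned that the hydridic hydrogen on boron should move to the electrophilic imine carbon. The protic hydrogen on nitrogen should go to the imine nitrogen. The forecaster argued that the partners were matched in polarity, so the barrier should be moderate. The aryl group on N5 should make H5 more acidic, and it should also drain some hydridic character from the borane. From this balance the forecaster inferred a figure for the barrier. The forecaster judged the B9-H9 bond to be weak and long, so it should stretch noticeably at the transition state. The forecaster thought the H5-N5 bond stiffer, so it should stretch less in absolute terms. Both partial bonds should lie roughly midway between their values at the two ends. The forecaster concluded that the transition state should sit centrally along the path.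

Now we can open the calculation, and the height of the climb comes next. Here, unless something else is named, barriers are counted from the complex of the two partners and given in enthalpy, in the gas phase, at ωB97X-D/def2-TZVP//B3LYP-D3(BJ)/def2-SVP.

In the calculation, keeping the structures of the saddle point and of the minima on both sides as B3LYP-D3(BJ)/def2-SVP gave them, the barrier in enthalpy above the complex of the two partners in the gas phase is 12.4 kcal/mol at B3LYP-D3(BJ)/def2-SVP, 13.6 kcal/mol at B3LYP-D3(BJ)/def2-TZVP, 15.9 kcal/mol at M06-2X/6-31G(d), 14.3 kcal/mol at ωB97X-D/def2-SVP and 15.6 kcal/mol at ωB97X-D/def2-TZVP.

The blind forecast of 16.0 kcal/mol for the barrier in enthalpy above the complex of the two partners at ωB97X-D/def2-TZVP//B3LYP-D3(BJ)/def2-SVP in the gas phase came out 0.4 kcal/mol too high, which counts as a hit.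

The saddle point can also be split into the cost of deforming each partner and the contact between them. The electronic distortion energy of partner A at B3LYP-D3(BJ)/def2-SVP in the gas phase, 40.5 kcal/mol, is larger than that of partner B, 2.8 kcal/mol. Between the two stands an electronic interaction energy of -42.4 kcal/mol between the two distorted partners at the transition state at B3LYP-D3(BJ)/def2-SVP in the gas phase.

Let us go to the geometry, bond by bond. For the nitrogen-hydrogen bond that breaks, the calculation has H5-N5 measuring 1.05 Å at the reactant end of the path and then H5-N5 measuring 1.43 Å at the transition state.

The forecast of 1.20 Å for H5-N5 came out 0.23 Å too short.

For the boron-hydrogen bond that breaks, the optimised path has B9-H9 measuring 1.23 Å at the reactant end of the path and then B9-H9 measuring 1.28 Å at the transition state.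

The forecast of 1.38 Å for B9-H9 came out 0.10 Å too long, which counts as a hit.

For the two bonds that form, the optimised structure has H5-N7 measuring 1.18 Å and H9-C6 measuring 1.97 Å. The path ends with H5-N7 measuring 1.02 Å at the product end of the path and H9-C6 measuring 1.11 Å.

One definition is needed for the last question: by bond order is meant the Wiberg bond order in the IAO basis, by charge the IAO charge, at B3LYP-D3(BJ)/def2-SVP.

How far has each bond come by the saddle point? On the side of H5, H5-N5 has made 58% of its change in bond order at the transition state, and H5-N7 has made 56% of its change in bond order. On the side of H9, B9-H9 has made 17% of its change in bond order, and H9-C6 has made 14% of its change in bond order. Over the whole set, the four forming and breaking bonds have made 36% of their change in bond order on average.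

As for the position of the saddle point on the path, the blind forecast that the transition state would be central does not hold: the saddle point is early.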